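`N/[N:1]=[C:9](\O)[NH:6][CH:4]=O`

Start with the groups on the reacting atoms. N1 carries an amino group and is double-bonded to C9. C9 also carries a hydroxyl group and is single-bonded to N6. N6 bears one hydrogen and the formyl carbon C4, and C4 in turn carries its own hydrogen and the carbonyl oxygen. As drawn, the step is `N/[N:1]=[C:9](\O)[NH:6][CH:4]=O>>[H]/[N:6]=[C:9](\O)[N:1](N)[CH:4]=O`. A carbon-nitrogen bond forms, a carbon-nitrogen bond breaks, a carbon-nitrogen single bond becomes a double bond and a carbon-nitrogen double bond becomes a single bond: this pattern the step shares with the other members of its class, steps that start from one molecule, all from two public data sets, all recomputed alike. In the steps of one class the same bonds change and the same ones share an atom; the members have at most 9 non-hydrogen atoms.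

The reactant is one open chain, and the product is an isomer of it. The reacting atoms run in sequence along that chain as N1, C9, N6 and C4, with the amino nitrogen beyond N1 at one end and the carbonyl oxygen beyond C4 at the other. The formyl group changes nitrogen: the C4-N1 bond forms and the N6-C4 bond breaks. C9 is the carbon that both nitrogens share, and its two links to them trade places: N6-C9 rises to a double bond and C9-N1 drops to a single bond. At the saddle point, N1, C9, N6 and C4 form a ring of four atoms. What is new in the product sits at the two nitrogens: N6 bears one hydrogen and a double bond to C9, and N1 bears the amino group, the formyl group and C9, all by single bonds.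

Barriers from the minimum at the reactant end of the path, in electronic energy, in the gas phase, on geometries optimised at B3LYP-D3(BJ)/def2-SVP. This step's barrier is 47.9 kcal/mol at M06-2X/def2-TZVP and 46.2 kcal/mol at ωB97M-V/def2-TZVP: it moves by -1.7 kcal/mol. Among the 83 steps of its class computed alike the median move is -1.7 kcal/mol; between -2.7 kcal/mol and -1.2 kcal/mol lie eight of ten: this step lies inside that span. An estimate for a next step of the class computed alike: its barrier at M06-2X/def2-TZVP and the class's median on top, 1.0 kcal/mol either way, for the barrier at ωB97M-V/def2-TZVP; eight of ten or more of the counted steps bear that out. Taken as it is, this step's barrier at M06-2X/def2-TZVP misses the one at ωB97M-V/def2-TZVP by 1.7 kcal/mol; the class's median added gives a sum of 46.2 kcal/mol, 0.0 kcal/mol away: within the allowance. This step belongs to the 83 steps counted.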